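How high is the barrier for this step, `[cH:3]1cnc2OC[C@@H]([C@H]3N(C)CCC3)O[c:2]2[cH:4]1.F[C:9](F)F>>C1[C@H](O[C:2]2C(O1)=NC=[CH:3][C@@H:4]2[C:9](F)(F)F)[C@H]1N(C)CCC1`, and how long is C4-C9 at the saddle?

The forecaster pictured a very reactive electrophilic radical in search of electron density. It reasoned that the two oxygens of the fused ring would feed density into the pyridine ring and offset the pull of the ring nitrogen. It judged that the pyrrolidine would be too remote to have much effect on the attack. The forecaster argued that C4 would present only a hydrogen to the incoming radical. It reasoned that the new carbon-carbon bond should make the addition clearly exothermic in enthalpy, and that the transition state should come early. The forecaster reasoned that a bimolecular association at the standard state would lose translational and rotational entropy. It expected that loss to supply nearly all of the free-energy barrier. The forecaster concluded that the forming C4-C9 bond should be long at so early a transition state, with C4 only starting to pyramidalise.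

Let us now look patiently at what is drawn.

The drawing shows an attack of a small carbon radical at a carbon of a six-membered aromatic ring.

The substrate has a six-membered ring with one nitrogen, fused to a second six-membered ring that holds two oxygens. That second ring carries a five-membered ring with a methylated nitrogen. C2 bears one of the two oxygens, and C4 sits between C2 and C3 with its hydrogen. C4-C9 forms, so the trifluoromethyl group stands on C4 in the product, beside the hydrogen. C4-C2 and C3-C4 each drop to a single bond as drawn, and the product shows C2 as the radical carbon.

Now for the energies. For all that comes next, barriers count from the isolated molecules, in gas-phase free energy (low modes treated after Grimme, at 298 K and 1 atm).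

Behind the structures and energies stands OrbMol v2, which is a neural network potential.

Take the height of the step, the first part of your question. This addition has a barrier of 14.5 kcal/mol. The blind guess of 12.0 kcal/mol for the barrier lies 2.5 kcal/mol under the calculated value. The two sides of the step stand apart by a -10.7 kcal/mol reaction energy between the separated, relaxed molecules of both sides. The barrier rests on one starting conformer.

Turn now to the ring bonds around C4. The calculation shows C4-C2 measuring 1.38 Å at the reactant end and C3-C4 at 1.39 Å at the path's reactant end. Next stand C4-C2 at 1.40 Å in the transition state and C3-C4 at 1.41 Å at the transition state. Then come C4-C2 at 1.49 Å at the path's product end and C3-C4 at 1.50 Å in the path's last minimum.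

That leaves the new bond, the second part of your question. The optimised product has C4-C9 of length 1.54 Å at the product end. The saddle point shows C4-C9 at 2.20 Å in the transition state. The guess of 2.30 Å for C4-C9 is 0.10 Å longer than the calculated value. The potential aims to copy ωB97M-V/def2-TZVPD. To agree with DFT on steps of this kind, the energy of the separated reactants was raised by four tenths of a kcal/mol.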